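Bonds to make and break, by label, in `O=c1o[cH:5][c:2](C(F)(F)F)[cH:9][cH:1]1.C1CC1[C:7]#[CH:3]>>O=C1O[C@@H:5]2[C:2](C(F)(F)F)=[CH:9][C@H:1]1[C:7](C1CC1)=[CH:3]2`.

As drawn, from left to right, this step is a Diels-Alder reaction of a 2-pyrone with an alkyne.

Two bonds are new on the product side: C1-C7 and C5-C3. Each joins a carbon of the pyrone to a carbon of the alkyne. The pyrone `O=c1[cH:1][cH:9][c:2](C(F)(F)F)[cH:5]o1` is a six-membered ring of five carbons and one oxygen, a lactone with its carbonyl carbon inside the ring. In its drawn form, C2-C5 and C1-C9 are the two ring double bonds. The alkyne `[CH:3]#[C:7]C1CC1` is a terminal one, with C7-C3 as its triple bond. No link between two atoms is lost outright; what goes is multiple-bond character. C2-C5 drops to a single bond, and C1-C9 drops to a single bond. C9-C2 rises to a double bond. C7-C3, triple in the alkyne, is a double bond in the product. At the pyrone end of the new bonds, C5 stands beside the ring oxygen and C1 beside the carbonyl carbon, and each carries one hydrogen. The trifluoromethyl group sits on C2, the ring neighbour of C5. At the alkyne end, C7 carries the cyclopropyl group and C3 carries the terminal hydrogen. The product `O=C1O[C@H:5]2[CH:3]=[C:7](C3CC3)[C@@H:1]1[CH:9]=[C:2]2C(F)(F)F` is a single bicyclic lactone. C1 and C5 are its two bridgeheads, and both are drawn as stereocentres.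

Throughout this class two molecules become one; both reaction energies are taken between the separate, relaxed molecules of the two sides, the reactant side's energy being taken off the product side's; geometries, harmonic frequencies and energies are all computed at B3LYP-D3(BJ)/def2-SVP in the gas phase; each species counts as an ideal gas at 1 atm, 298.15 K.

For this step the calculation gives a reaction energy of -39.9 kcal/mol in electronic energy and of -21.4 kcal/mol in free energy: its correction is +18.5 kcal/mol.

The entropy term alone comes to +15.2 kcal/mol: the product is one molecule where two moved and turned freely, and that motion is now vibration; beside the entropy term stands +3.3 kcal/mol of zero-point energy and thermal enthalpy.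

Over 22,021 computed steps of every class in which two molecules become one (up to 28 non-hydrogen atoms), around a median of +18.1 kcal/mol, four in five of the corrections lie from +16.1 kcal/mol to +19.7 kcal/mol; a step of an unknown class can go by this: add 18.1 kcal/mol to its electronic reaction energy, give or take 2.0 kcal/mol. That count is mostly of cycloadditions, though, and a whole class of any kind can lie outside its margin, often at about 15 kcal/mol.

Set apart as this class, 389 counted steps show a median correction of +18.1 kcal/mol, with +16.6 kcal/mol to +18.9 kcal/mol for four in five; the step told here stands inside that range.

The reaction energy in free energy of a further step of this class is estimated by its electronic reaction energy plus 18.1 kcal/mol, the margin being 1.5 kcal/mol, that range's farthest reach from its median; neither margin says how accurate a reaction energy is at this level: each measures the spread of the correction.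

The coarser rule, worked on this step, gives -21.8 kcal/mol where the calculation has -21.4 kcal/mol: 0.4 kcal/mol apart, inside the coarser rule's margin of 2.0 kcal/mol.

Worked with the class's median, -39.9 kcal/mol plus 18.1 kcal/mol comes to -21.8 kcal/mol, 0.4 kcal/mol from the computed -21.4 kcal/mol, inside the class's margin of 1.5 kcal/mol; on this step neither rule is the closer.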